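`[H]/N=[CH:9]/[O:3][C:2](=C)[C:5](C)=[CH2:6]>>C=[C:2]1[CH2:6][CH:5]1C.N=[C:9]=[O:3]`

Of the four bonds that form or break in this fragmentation, which has come furthest at the transition state: is it the bond between the ether oxygen and the diene carbon that carries it?

As drawn, `[H]/N=[CH:9]/[O:3][C:2](=C)[C:5](C)=[CH2:6]` is a formimidate ester whose oxygen sits on an inner carbon of a methyl-substituted diene. It gives `C=[C:2]1[CH2:6][CH:5]1C`, a three-membered ring with an exocyclic methylene group and a methyl group, and `N=[C:9]=[O:3]`. C5-H9 and C2-C6 form; C9-H9 and C2-O3 break. In the calculation at the product end of the path the product molecules lie side by side in one complex.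

Reactant end of the path, transition state, product end: in that order, the Wiberg orders (IAO basis, at B3LYP-D3(BJ)/def2-SVP) of the bonds that change: C5-H9 0.00, 0.54, 0.93; C2-C6 0.01, 0.39, 1.00; C9-H9 0.91, 0.34, 0.00; C2-O3 0.98, 0.31, 0.00; C9-O3 1.04, 1.55, 1.90; C5-C6 1.87, 1.25, 0.95. The bond C2-O3 joins the ester oxygen to the diene carbon that bears the terminal methylene group, and C2-C6 closes the ring between that carbon and the methylene end of the methyl-bearing alkene; of the bonds that form or break, C2-O3, which breaks, has come furthest at the transition state, 69% of its change in bond order, and C2-C6, which forms, least, 39%. The synchronicity at the transition state is 0.89: it is counted only over the bonds that form or break (C5-H9, C2-C6, C9-H9 and C2-O3), not over those that only change their order, and 1 would mean that all of them have gone through the same share of their change in bond order. The hydrogen H9 starts on the imidate carbon and ends on the methyl-bearing ring carbon. C9-H9 makes up 56% of the stretching of the four forming and breaking bonds in the transition state's imaginary mode (1011i cm-1): the largest share.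

Atom by atom, the IAO charge, at B3LYP-D3(BJ)/def2-SVP, in e at the reactant end of the path, the transition state, the product end: H9 0.10, 0.06, 0.13; C9 0.22, 0.34, 0.52; O3 -0.30, -0.39, -0.34; C2 0.19, 0.16, 0.01; C6 -0.29, -0.32, -0.28; C5 0.00, -0.02, -0.13. The atom C9 is the imidate carbon, held between the imine nitrogen and the ester oxygen and bearing H9 in the reactant; on the way to the transition state C9 has become more positive by 0.12 e: the largest such shift among the named atoms. Most of the shift in charge on the named atoms comes after the transition state.

The reacting atoms, from H9 round through C9, O3, C2, C6 and C5, form a ring of six atoms at the transition state. For the passage through this ring the calculation gives a 94.4 kcal/mol barrier in electronic energy above the minimum at the reactant end of the path at ωB97M-V/def2-TZVP//B3LYP-D3(BJ)/def2-SVP in the gas phase.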